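Only the drawn structures lay before the forecaster, with the bonds that change, the level, the medium and the question asked, and no number of the calculation came into its sight. The reaction is `O=C[C:4]#[N+:7][S-:1].C[C:9](C)=[CH:5]CC#N>>C[C:9]1(C)[C:4](C=O)=[N:7][S:1][C@@H:5]1CC#N`. As drawn, from left to right, this step is a 1,3-dipolar cycloaddition of a nitrile sulfide to an alkene. Partner A is `O=C[C:4]#[N+:7][S-:1]`, which bears S1, C4 and N7, and partner B is `C[C:9](C)=[CH:5]CC#N`, which bears C5 and C9. In partner A a formyl group stands on C4, C4 is triply bonded to N7, and N7 is bonded to S1. N7 carries the formal positive charge and S1 the formal negative charge. In partner B, C9 bears two methyl groups and is double-bonded to C5, which bears one hydrogen and a cyanomethyl group. Two bonds form, C4-C9 and S1-C5. C9-C5 drops to a single bond, and C4-N7 is drawn as a double bond in the product. The product is a five-membered ring with sulfur and nitrogen side by side.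

From these structures the forecaster reasoned that the formyl group would lower the empty orbital of the dipole. The two methyl groups on C9 should raise the filled orbital of the alkene, and the main donation would then run from alkene to dipole. The forecaster judged the nitrile sulfide to be a high-energy dipole with weak stabilisation. It expected that the dipole would need little distortion to reach the transition state. The forecaster inferred a barrier from these points, and it expected an early transition state with the partners only mildly changed. The two new bonds were expected to differ. It reasoned that C5 would be the nucleophilic carbon, since donation from C5 would leave positive character on C9 beside the methyl groups. S1-C5 should then be the shorter forming bond. C4-C9 was thought to stay longer because C9 should be the weaker nucleophile and would become quaternary. The forecaster expected the methyl groups on C9 to keep C4 at a distance. The forecaster assumed that the size of sulfur would keep even the S1-C5 contact long.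

For the energies, barriers are counted from the separated molecules; unless something else is named they are given in electronic energy, in the gas phase, at ωB97M-V/def2-TZVP//B3LYP-D3(BJ)/def2-SVP. With the saddle point and the minima on both sides kept as optimised at B3LYP-D3(BJ)/def2-SVP, the barrier in electronic energy above the separated molecules in the gas phase comes to 3.0 kcal/mol at B3LYP-D3(BJ)/def2-SVP, 2.9 kcal/mol at B3LYP-D3(BJ)/6-31G(d), 9.8 kcal/mol at M06-2X/def2-TZVP, 9.2 kcal/mol at ωB97X-D/6-311+G(d,p) and 8.7 kcal/mol at ωB97M-V/def2-TZVP. The blind forecast of 9.0 kcal/mol for the barrier in electronic energy above the separated molecules at ωB97M-V/def2-TZVP//B3LYP-D3(BJ)/def2-SVP in the gas phase lies 0.3 kcal/mol over the calculated value and counts as a hit. The step comes with a -57.7 kcal/mol reaction energy in electronic energy between the separate, relaxed molecules of the two sides at ωB97M-V/def2-TZVP//B3LYP-D3(BJ)/def2-SVP in the gas phase. On the cost of reshaping the two partners, the electronic distortion energy of partner B at B3LYP-D3(BJ)/def2-SVP in the gas phase, 7.2 kcal/mol, is smaller than that of partner A, 14.8 kcal/mol. Against that cost stands an electronic interaction energy of -19.1 kcal/mol between the two distorted partners at the transition state at B3LYP-D3(BJ)/def2-SVP in the gas phase. For the frontier orbitals, the gap from the HOMO of partner A to the LUMO of partner B at B3LYP-D3(BJ)/def2-SVP, 6.7 eV, is larger than the gap from the HOMO of partner B to the LUMO of partner A at B3LYP-D3(BJ)/def2-SVP, 3.9 eV.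

Along the way from partners to ring, the path runs in one stage. The finished ring has C4-C9 measuring 1.53 Å at the product end of the path and S1-C5 measuring 1.86 Å. The saddle point itself shows C4-C9 measuring 2.25 Å at the transition state. The forecast of 2.45 Å for C4-C9 is 0.20 Å longer than the calculated value. On the sulfur side, the same structure has S1-C5 measuring 2.82 Å, and the forecast of 2.35 Å for S1-C5 is 0.47 Å shorter than the calculated value. The forecast that S1-C5 would be the shorter forming bond does not hold.

For the progress of the bonds, by bond order is meant the Wiberg bond order in the IAO basis, by charge the IAO charge, at B3LYP-D3(BJ)/def2-SVP. Between the partners, partner B has given up 0.05 e of charge at the transition state, and partner A has taken up 0.05 e of charge at the transition state. The two forming bonds stand with a C4-C9 bond order of 0.27 at the transition state and an S1-C5 bond order of 0.22. Beside them come a C4-N7 bond order of 2.07 and a C9-C5 bond order of 1.58. Counted as progress, C4-C9 stands at 28% of its change in bond order, and S1-C5 stands at 23% of its change in bond order. On average the two forming bonds stand at 26% of their change in bond order. The blind forecast that the transition state would be early holds: the transition state is early.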